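`c1ccc2c(c1)CC[C@H](CCc1ccncc1)[C:6]2=[O:4].[RuH2:3]<-1<-2(<-[P](C(C)C)(CC[NH:1]1CC[P]2(C(C)C)C(C)C)C(C)C)<-[C-]#[O+]`

The organic partner is a ketone: its carbonyl carbon C6, double-bonded to O4, sits in a six-membered ring fused to a benzene ring, and the ring carbon beside C6 carries an ethyl chain ending in a pyridine ring, as the step shows: `c1ccc2c(c1)CC[C@H](CCc1ccncc1)[C:6]2=[O:4].[RuH2:3]<-1<-2(<-[P](C(C)C)(CC[NH:1]1CC[P]2(C(C)C)C(C)C)C(C)C)<-[C-]#[O+]>>c1ccc2c(c1)CC[C@H](CCc1ccncc1)[C@@H:6]2[O-:4].[RuH+:3]<-1<-2(<-[NH:1](CC[P]1(C(C)C)C(C)C)CC[P]2(C(C)C)C(C)C)<-[C-]#[O+]`. A neural network potential named OrbMol v2 produced both energies and geometries. At the start the two molecules make up one complex. What sits on the metal? At the start Ru3 carries carbon monoxide and an amine pincer with two diisopropylphosphino arms. Ru3 also carries H3 and a second hydride, and N1 of the pincer carries H1. The step is the shift of a hydride from a pincer complex of ruthenium to a carbonyl group, as far as the ion pair. By the drawing, C6-H3 forms, and Ru3-H3 breaks.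

The forecaster was given the structures, the type of step, the method and a remark on the start, but no number. The forecaster took the start for a neutral dihydride in which the ketone was already held by a hydrogen bond from H1 to O4. It judged H3, opposite the other hydride, weakly held and strongly hydridic, and it expected the transfer to come easily, with the carbon monoxide withdrawing some density yet steadying the cationic fragment left behind. It reasoned that C6 was a less eager acceptor, as the aryl ketone gave up conjugation with the ring on reaching the alkoxide and the branched neighbouring carbon added some steric strain, while the remote pyridine counted for little. It judged charge separation costly in the gas phase, but it reasoned that the ions stayed in contact and that H1 held the charging O4 ever more tightly, recovering most of the penalty. It expected the open site on the cation to be steadied by the remaining hydride and perhaps by an agostic or alkoxide contact. From all this the forecaster concluded on a small barrier and a mildly uphill step, and it expected a somewhat late saddle point, with H3 well inside a van der Waals contact of C6 and clearly stretched away from Ru3.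

What does the transition state look like? C6-H3 comes to 1.59 Å at the saddle, and at the transition state Ru3-H3 reads 1.79 Å. The angle Ru3-H3-C6 is 144° in the transition state, and at the transition state Ru3-N1 stands at 2.18 Å. At the saddle point O4···H1 stands at 1.82 Å, and at the saddle point N1-H1 is 1.03 Å. The angle N1-H1-O4 is 152° in the transition structure. O4-C6 stands at 1.26 Å in the transition structure. On C6-H3 in the transition state the forecaster named 1.60 Å, which is 0.01 Å too long, and on Ru3-H3 at the saddle the forecaster said 1.82 Å, which is 0.03 Å too long. No bond lengths are given for the start and the end, as too few were checked. The drawing omits it, but at the end H3 is still held by Ru3 as well. This is one step of the cycle, from a complex treated as formed. H1 stays on N1, and at the end it holds O4 in an ion pair, and its own move was not followed.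

How much energy does the step cost? OrbMol v2 imitates ωB97M-V/def2-TZVPD, and a small network trained at this level on like steps corrected the electronic energies. Zero-point energy is not part of the electronic energies, and a hydrogen moves in this step. The scale is gas-phase electronic energy, from the starting form. The step passes over a barrier of 11.5 kcal/mol. Just one starting arrangement and conformer of the partners was followed. The step ends 8.4 kcal/mol above its start. The guess for the barrier, 9.0 kcal/mol, proved 2.5 kcal/mol too low, and the guess for end minus start, 5.0 kcal/mol, turned out 3.4 kcal/mol too low.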